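The forecaster in this case had the structures, the bonds that change, the level of theory and the medium in front of it, and it had no number from the calculation. What it faced was `O=[C:2]([N:3]=[N+:5]=[N-:8])[c:9]1ccc(OC(F)(F)F)cc1>>[N:8]#[N:5].O=[C:2]=[N:3][c:9]1ccc(OC(F)(F)F)cc1`. The step drawn here, read from left to right, is a Curtius rearrangement.

On the left, the carbonyl carbon C2 is bonded to the oxygen, to C9 of the benzene ring and to N3, the first atom of the chain N3, N5, N8. The ring carries a trifluoromethoxy group para to C9. On the right, N5 and N8 have left as dinitrogen, their double bond now a triple bond, C9 is bonded to N3, and C2 and N3 share a double bond. So C9-N3 forms, C9-C2 breaks and N3-N5 breaks. How far each of these bonds has come at the transition state, and how high that point stands, cannot be read off the drawing.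

The forecaster assumed that this step would go on gentle heating. It reasoned that the pi system of the migrating aryl ring should assist the bridging, and that this should ease the barrier. The forecaster judged that the trifluoromethoxy group should change the barrier only slightly. From there it guessed a figure in enthalpy.

The forecaster reasoned that loss of dinitrogen would lead the motion, since the departing fragment should be an exceptionally good leaving group. It reasoned that stretching N3-N5 would build electron deficiency at N3, and that this deficiency would invite the migrating carbon. The forecaster expected N3-N5 to be considerably stretched at the transition state. It expected C9-N3 to be only partly formed, with C9 bridging C2 and N3 at a distance beyond a normal single bond. The forecaster guessed a figure in ångström for each of these two distances. The forecaster concluded that the transition state would be central, since dinitrogen loss would be the dominant motion while the new carbon-nitrogen bond would still be long.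

The calculation takes up these points one at a time, and the energy comes first. The level is ωB97M-V/def2-TZVP//B3LYP-D3(BJ)/def2-SVP in the gas phase and the energies are given in enthalpy, unless something else is named; a barrier is counted from the minimum at the reactant end of the path. Keeping the structures of the saddle point and of the minima on both sides as B3LYP-D3(BJ)/def2-SVP gave them, the barrier in enthalpy above the minimum at the reactant end of the path in the gas phase is 38.6 kcal/mol at B3LYP-D3(BJ)/def2-SVP, 33.5 kcal/mol at B3LYP-D3(BJ)/6-31G(d), 31.9 kcal/mol at B3LYP-D3(BJ)/def2-TZVP, 33.4 kcal/mol at ωB97X-D/6-311+G(d,p) and 29.5 kcal/mol at ωB97M-V/def2-TZVP. The blind forecast of 27.0 kcal/mol for the barrier in enthalpy above the minimum at the reactant end of the path at ωB97M-V/def2-TZVP//B3LYP-D3(BJ)/def2-SVP in the gas phase came out 2.5 kcal/mol too low. For the whole step the calculation assigns a reaction energy of -54.3 kcal/mol in enthalpy between the minima at the two ends of the path at ωB97M-V/def2-TZVP//B3LYP-D3(BJ)/def2-SVP in the gas phase.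

The geometry of the transition state comes next, beginning with the bond to the departing nitrogen. N3-N5 runs from an N3-N5 distance of 1.24 Å at the reactant end of the path to an N3-N5 distance of 1.77 Å at the transition state. The forecast of 1.75 Å for N3-N5 came out 0.02 Å too short, which counts as a hit. For the forming bond the two points to compare are a C9-N3 distance of 1.39 Å at the product end of the path and a C9-N3 distance of 2.11 Å at the transition state. The forecast of 2.05 Å for C9-N3 came out 0.06 Å too short, which counts as a hit. The bond that the ring gives up, C9-C2, runs from a C9-C2 distance of 1.48 Å at the reactant end of the path to a C9-C2 distance of 1.55 Å at the transition state.

A second measure of the same structure comes next. By bond order is meant the Wiberg bond order in the IAO basis, by charge the IAO charge, at B3LYP-D3(BJ)/def2-SVP. The transition state carries C9-N3 with a bond order of 0.18 at the transition state, C9-C2 with a bond order of 0.81 and N3-N5 with a bond order of 0.51. The remaining two bonds on the list show C2-N3 with a bond order of 1.40 and N5-N8 with a bond order of 2.86. C9-N3 has covered 16% of the way to its product bond order, and C9-C2 has covered 21% of the way to its product bond order. On the nitrogen side, N3-N5 has covered 65% of the way to its product bond order. On average the three forming and breaking bonds stand at 34% of their change in bond order. The blind forecast that the transition state would be central does not hold: this is an early transition state.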